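The reactant `O=[c:5]1[o:4][n:1][c:8](-[c:7]2ccc(-c3ncco3)o2)[o:2]1` has a five-membered ring. In that ring C5 carries the exocyclic carbonyl oxygen and stands between O4 and O2, N1 is bonded to O4 and C8, and C8 holds a furan ring through C7. The furan also carries an oxazole ring on its other carbon next to the ring oxygen. The reaction as drawn is `O=[c:5]1[o:4][n:1][c:8](-[c:7]2ccc(-c3ncco3)o2)[o:2]1>>O=[C:5]=[O:4].c1coc(-c2cc[c:7]([N:1]=[C:8]=[O:2])o2)n1`. The step drawn here, read from left to right, is a loss of carbon dioxide from a dioxazolone to an isocyanate (the Lossen type). The drawing demands four bond changes: C7-C8 breaks, N1-O4 breaks, C5-O2 breaks, and C7-N1 forms. C5 departs with O4 and its carbonyl oxygen as carbon dioxide, while C8 stays bonded to O2 and N1 in the isocyanate, and the furan is now bonded to N1 through C7.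

How high should this climb be? The forecaster reasoned that the nitrogen-oxygen bond was weak and would break easily. It reasoned that a furan ring would migrate readily to nitrogen. The forecaster argued that so stable a departing molecule as carbon dioxide would lower the barrier further. The forecaster judged that four bonds changing at once would cost energy at the transition state. For the reaction energy, the forecaster reasoned that a weak nitrogen-oxygen bond and a ring would give way to two strong cumulated double-bond systems.

The setting, unless another is named: electronic energy, ωB97M-V/def2-TZVP//B3LYP-D3(BJ)/def2-SVP, the gas phase, with a barrier measured from the reactant at its lowest located minimum. The calculation finds a 43.2 kcal/mol barrier above the reactant at its lowest located minimum, in electronic energy at ωB97M-V/def2-TZVP//B3LYP-D3(BJ)/def2-SVP in the gas phase. The blind forecast of 30.0 kcal/mol for the barrier in electronic energy above the reactant at its lowest located minimum at ωB97M-V/def2-TZVP//B3LYP-D3(BJ)/def2-SVP in the gas phase turned out 13.2 kcal/mol too low.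

The bare electronic energy is only the first kind of energy to consider. With zero-point energy the figure is a 40.2 kcal/mol barrier above the reactant at its lowest located minimum, in electronic energy with zero-point energy at ωB97M-V/def2-TZVP//B3LYP-D3(BJ)/def2-SVP in the gas phase. The enthalpy of activation is the enthalpy of the saddle point minus that of the reactant, with zero-point and thermal motion included. For this quantity the computed figure is a 40.9 kcal/mol barrier above the reactant at its lowest located minimum, in enthalpy at ωB97M-V/def2-TZVP//B3LYP-D3(BJ)/def2-SVP in the gas phase. The harmonic treatment of free energy brings a 39.4 kcal/mol barrier above the reactant at its lowest located minimum, in free energy (harmonic, 1 atm) at ωB97M-V/def2-TZVP//B3LYP-D3(BJ)/def2-SVP in the gas phase. A separate treatment of the low modes gives a 39.6 kcal/mol barrier above the reactant at its lowest located minimum, in free energy (low modes after Grimme, 1 atm) at ωB97M-V/def2-TZVP//B3LYP-D3(BJ)/def2-SVP in the gas phase. The standard state comes last, with a 39.4 kcal/mol barrier above the reactant at its lowest located minimum, in free energy (harmonic, 1 M) at ωB97M-V/def2-TZVP//B3LYP-D3(BJ)/def2-SVP in the gas phase and a 39.6 kcal/mol barrier above the reactant at its lowest located minimum, in free energy (low modes after Grimme, 1 M) at ωB97M-V/def2-TZVP//B3LYP-D3(BJ)/def2-SVP in the gas phase.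

The count can also start where the path itself starts, and there the calculation reports a 43.2 kcal/mol barrier above the minimum at the reactant end of the path, in electronic energy at ωB97M-V/def2-TZVP//B3LYP-D3(BJ)/def2-SVP in the gas phase.

The step ends with a reaction energy of -45.0 kcal/mol between the minima at the two ends of the path, in electronic energy at ωB97M-V/def2-TZVP//B3LYP-D3(BJ)/def2-SVP in the gas phase. The calculation also reports a reaction energy of -50.0 kcal/mol between the minima at the two ends of the path, in electronic energy at B3LYP-D3(BJ)/def2-SVP in the gas phase. The step also has a reaction energy of -41.6 kcal/mol between the separate, relaxed molecules of the two sides, in electronic energy at ωB97M-V/def2-TZVP//B3LYP-D3(BJ)/def2-SVP in the gas phase. The blind forecast of -58.0 kcal/mol for the reaction energy in electronic energy between the separate, relaxed molecules of the two sides at ωB97M-V/def2-TZVP//B3LYP-D3(BJ)/def2-SVP in the gas phase turned out 16.4 kcal/mol too low.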